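`[H]/N=C/[N:1]([CH:7]=[O:5])[CH3:6]`

Four atoms make up the ring at the saddle point of this step: N1, C7, O5 and C6. The step as drawn is `[H]/N=C/[N:1]([CH:7]=[O:5])[CH3:6]>>[H]/N=C/[N:1]=[CH:7]/[O:5][CH3:6]`. On the left, N1 carries the methyl carbon C6 and the carbon C7, and C7 is double-bonded to O5. On the right, the methyl carbon is on O5, and N1 is double-bonded to C7. So the methyl group moves from nitrogen to oxygen, and the rest of the chain on N1 stays as drawn. Bond by bond: C6-O5 forms and C6-N1 breaks. N1-C7 rises to a double bond and C7-O5 drops to a single bond.

Before I plan anything around this step, I want answers to three questions. How high is the climb to that four-atom ring? How much energy lies between the two ends of the path? And how far do those numbers differ from one level of theory to another?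

The saddle point and the minima on both sides were optimised at B3LYP-D3(BJ)/def2-SVP in gas phase, and every other level here is a single point on those structures. Before any number, the ground rules: energies are given in electronic energy at B3LYP-D3(BJ)/def2-SVP in the gas phase, unless something else is named, and a barrier is counted from the minimum at the reactant end of the path. For the optimised structures, the calculation finds a barrier in electronic energy above the minimum at the reactant end of the path at B3LYP-D3(BJ)/def2-SVP in the gas phase that comes to 75.7 kcal/mol. Next to that barrier stands a reaction energy of 24.4 kcal/mol in electronic energy between the minima at the two ends of the path at B3LYP-D3(BJ)/def2-SVP in the gas phase.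

Now the single points. The first keeps the basis set of the optimisation and gives a barrier in electronic energy above the minimum at the reactant end of the path at B3LYP/def2-SVP//B3LYP-D3(BJ)/def2-SVP in the gas phase that comes to 75.5 kcal/mol. For the two ends of the path it shows a reaction energy of 23.3 kcal/mol in electronic energy between the minima at the two ends of the path at B3LYP/def2-SVP//B3LYP-D3(BJ)/def2-SVP in the gas phase. In electronic energy in the gas phase, the change from B3LYP-D3(BJ)/def2-SVP to B3LYP/def2-SVP//B3LYP-D3(BJ)/def2-SVP moves the barrier, counted from the minimum at the reactant end of the path, by 0.2 kcal/mol, which counts as about the same.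

Two single points remain, and each brings a new functional and a new basis set. The first of the two gives a barrier in electronic energy above the minimum at the reactant end of the path at M06-2X/def2-TZVP//B3LYP-D3(BJ)/def2-SVP in the gas phase that comes to 81.1 kcal/mol. Beside it stands a reaction energy of 22.1 kcal/mol in electronic energy between the minima at the two ends of the path at M06-2X/def2-TZVP//B3LYP-D3(BJ)/def2-SVP in the gas phase. In electronic energy in the gas phase, the change from B3LYP-D3(BJ)/def2-SVP to M06-2X/def2-TZVP//B3LYP-D3(BJ)/def2-SVP raises the barrier, counted from the minimum at the reactant end of the path, by 5.4 kcal/mol.

The last single point gives a barrier in electronic energy above the minimum at the reactant end of the path at ωB97M-V/def2-TZVP//B3LYP-D3(BJ)/def2-SVP in the gas phase that comes to 77.1 kcal/mol. With it comes a reaction energy of 22.6 kcal/mol in electronic energy between the minima at the two ends of the path at ωB97M-V/def2-TZVP//B3LYP-D3(BJ)/def2-SVP in the gas phase. In electronic energy in the gas phase, the change from B3LYP-D3(BJ)/def2-SVP to ωB97M-V/def2-TZVP//B3LYP-D3(BJ)/def2-SVP raises the barrier, counted from the minimum at the reactant end of the path, by 1.4 kcal/mol.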